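Let me read the drawing first. `CC(C)[C:6]#[N+:1][O-:7]` is the common reactant, a nitrile oxide whose chain runs C6, N1, O7, with an isopropyl group on C6. It meets either `C/[CH:8]=[CH:3]/C=O` or `C/[CH:8]=[CH:3]/C(F)(F)F`. Each of these partners has one carbon-carbon double bond, C3-C8. C8 carries a methyl group in both. C3 carries the group I am changing: formyl in one member, trifluoromethyl in the other.

Now the bonds. C6-C3 forms. O7-C8 forms. C3-C8 drops to a single bond, and C6-N1 drops from a triple to a double bond. The product has a ring of five atoms: C6, N1, O7, C8, C3. I commit to this much: the varied group stands directly on an atom that gains a bond.

What would one expect from the structures alone? The forecaster reasoned that the formyl group would act as a pi-acceptor in conjugation with the alkene. It expected that group to pull the alkene's empty orbital down substantially. That should strengthen the main interaction with the filled orbital of the nitrile oxide. The forecaster thought the trifluoromethyl group would act by induction alone. It judged that this group would lower the empty orbital less effectively. The forecaster expected the formyl member to have the lower barrier, and it guessed a definite size for the gap.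

Before any energy, the ground rules: the level is ωB97M-V/def2-TZVP//B3LYP-D3(BJ)/def2-SVP in the gas phase and the energies are given in electronic energy, unless something else is named; a barrier is counted from the separated molecules. As to the ordering of the two barriers, the blind forecast that the formyl member would have the lower barrier holds: the barrier in electronic energy above the separated molecules at ωB97M-V/def2-TZVP//B3LYP-D3(BJ)/def2-SVP in the gas phase for the formyl member, 8.8 kcal/mol, is lower than that for the trifluoromethyl member, 11.4 kcal/mol. The blind forecast of 3.0 kcal/mol for the gap by which the formyl member would lie below the other, both barriers taken in electronic energy above the separated molecules at ωB97M-V/def2-TZVP//B3LYP-D3(BJ)/def2-SVP in the gas phase, came out 0.4 kcal/mol too large, which counts as a hit. Now the swap on C3, from one member to the other: the barrier in electronic energy above the separated molecules at ωB97M-V/def2-TZVP//B3LYP-D3(BJ)/def2-SVP in the gas phase of the trifluoromethyl member lies 2.6 kcal/mol above that of the formyl member.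

Next I open the two transition states. By bond order is meant the Wiberg bond order in the IAO basis, by charge the IAO charge, at B3LYP-D3(BJ)/def2-SVP. The group sits on C3. I begin with C6-C3, and I take O7-C8 beside it. The formyl member shows C6-C3 at 2.22 Å and O7-C8 at 2.18 Å at the transition state of the formyl member. The trifluoromethyl member shows C6-C3 at 2.25 Å and O7-C8 at 2.23 Å at the transition state of the trifluoromethyl member. The two members are about the same in the C6-C3 distance, the charge on O7, the charge on C3 and the charge on C8, all at the transition state.

Now O7-C8 by itself, the bond closing on the methyl-bearing carbon. O7-C8 at the transition state of the trifluoromethyl member, 2.23 Å, is longer than that bond at the transition state of the formyl member, 2.18 Å. How evenly do the two new bonds come in the formyl member? At the transition state of the formyl member, O7-C8 and C6-C3 are about equally far along.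

I also look at C6, the atom that meets C3. The charge on C6 at the transition state of the trifluoromethyl member, 0.04 e, is more negative than that at the transition state of the formyl member, 0.07 e.

Where along the path do these saddle points sit? The transition state is early in both members.

Then the far end of the step, the finished ring. The reaction energy in electronic energy between the separate, relaxed molecules of the two sides at ωB97M-V/def2-TZVP//B3LYP-D3(BJ)/def2-SVP in the gas phase for the trifluoromethyl member, -49.9 kcal/mol, is lower than that for the formyl member, -44.9 kcal/mol.

One look remains, at the barriers from the geometry's own method: the barrier in electronic energy above the separated molecules at B3LYP-D3(BJ)/def2-SVP in the gas phase for the trifluoromethyl member, 6.1 kcal/mol, is higher than that for the formyl member, 4.6 kcal/mol.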